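What barrier does the step `COC[CH2:6][OH:3].C/[N:2]=[CH:4]/CC(F)F>>COC[CH:6]=[O:3].C[NH:2][CH2:4]CC(F)F` face, and what does its transition state look like? The forecaster could see the structures, the bonds that change, the level and the medium, and it could see no number of the calculation. As drawn, from left to right, this step is an uncatalysed transfer of two hydrogens from an alcohol to an imine. Partner A is `COC[CH2:6][OH:3]`, which bears H3, O3, C6 and H6, and partner B is `C/[N:2]=[CH:4]/CC(F)F`, which bears N2 and C4. Partner A carries H3 on O3 and H6 on C6, with O3 and C6 bonded to each other, and a methoxy group stands on the carbon next to C6. Partner B has N2 double-bonded to C4, a methyl group on N2 and a difluoroethyl group on C4. H6-C4 and H3-N2 form, H6-C6 and O3-H3 break, C6-O3 rises to a double bond and C4-N2 drops to a single bond. Both hydrogens pass from partner A to partner B.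

The forecaster pictured a single cyclic transition state. It reasoned that H3 would move from O3 to N2 as a proton while H6 would move from C6 to C4 as a hydride. The forecaster judged that the two hydrogen motions should be coupled. It reasoned that the step should be close to thermoneutral. The forecaster concluded that the transition state should be central because the two sides should lie close in energy. The forecaster argued that the barrier should be raised by a hydride moving between two carbons, and that neither atom would be strongly polarized. It expected the loss of entropy on joining two molecules to add to the free energy. The forecaster concluded with one figure for the barrier and one length each for H3-N2 and H6-C6.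

Now to the answer. What follows is free energy (low modes after Grimme, 1 atm) at B3LYP-D3(BJ)/def2-TZVP on geometries from B3LYP-D3(BJ)/def2-SVP in the gas phase, with each barrier counted from the separated molecules, wherever nothing else is named. Along the path the bonds change in one stage, and the saddle point has a single imaginary frequency of 1070i cm-1. The height of the climb is the first question for the calculation. Level after level on the same structures (the saddle point and the minima on both sides, from B3LYP-D3(BJ)/def2-SVP), the barrier in free energy (low modes after Grimme, 1 atm) above the separated molecules in the gas phase reads 30.4 kcal/mol at B3LYP-D3(BJ)/def2-SVP, 34.0 kcal/mol at PBE0-D3(BJ)/def2-TZVP, 34.1 kcal/mol at ωB97X-D/def2-SVP, 39.0 kcal/mol at ωB97X-D/def2-TZVP and 36.2 kcal/mol at B3LYP-D3(BJ)/def2-TZVP. The blind forecast of 37.0 kcal/mol for the barrier in free energy (low modes after Grimme, 1 atm) above the separated molecules at B3LYP-D3(BJ)/def2-TZVP//B3LYP-D3(BJ)/def2-SVP in the gas phase proved 0.8 kcal/mol too high, which counts as a hit. For the step as a whole, the calculation gives a -0.8 kcal/mol reaction energy between the separate, relaxed molecules of the two sides, in free energy (low modes after Grimme, 1 atm) at B3LYP-D3(BJ)/def2-TZVP//B3LYP-D3(BJ)/def2-SVP in the gas phase. The frontier orbitals of the separated partners belong here too, with the HOMO of partner A at -7.1 eV at B3LYP-D3(BJ)/def2-SVP and the LUMO of partner B at -0.5 eV at B3LYP-D3(BJ)/def2-SVP. The gap from the HOMO of partner B to the LUMO of partner A at B3LYP-D3(BJ)/def2-SVP, 8.4 eV, is larger than the gap from the HOMO of partner A to the LUMO of partner B at B3LYP-D3(BJ)/def2-SVP, 6.7 eV.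

Next come the lengths at the saddle point, bond by bond. For H3-N2 the computed path has H3-N2 measuring 1.02 Å at the product end of the path and H3-N2 measuring 1.15 Å at the transition state. The forecast of 1.22 Å for H3-N2 proved 0.07 Å too long, which counts as a hit. On the side of C6, partner A starts from H6-C6 measuring 1.11 Å at the reactant end of the path, and the saddle point has H6-C6 measuring 1.26 Å at the transition state. The forecast of 1.38 Å for H6-C6 proved 0.12 Å too long. The two remaining bonds complete the geometry. At O3 the path has O3-H3 measuring 0.98 Å at the reactant end of the path and O3-H3 measuring 1.35 Å at the transition state. At C4 the path has H6-C4 measuring 1.11 Å at the product end of the path and H6-C4 measuring 1.53 Å at the transition state.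

How far along the four bonds stand is the last question. The charges are IAO charges and the bond orders are of Wiberg's kind, in the IAO basis, at B3LYP-D3(BJ)/def2-SVP. On the forming side, the bond order of H6-C4 at the transition state, 0.32, is smaller than that of H3-N2, 0.59; on the breaking side, the bond order of H6-C6 at the transition state, 0.59, is larger than that of O3-H3, 0.30. For the bonds that form, H6-C4 has made 35% of its change in bond order at the transition state, and H3-N2 has made 62% of its change in bond order. For the bonds that break, H6-C6 has made 37% of its change in bond order, and O3-H3 has made 63% of its change in bond order. On average the four forming and breaking bonds stand at 49% of their change in bond order. The blind forecast that the transition state would be central holds: the transition state is central.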